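The reactant `C[C@H:8]1[C:5](=O)[O:4][C@@H:2]1N` is a ring of four atoms: C8, C5, O4 and C2. C8 carries a methyl group and a hydrogen. C5 is a carbonyl carbon, joined to an oxygen outside the ring and to the ring oxygen O4. C2 carries an amino group and a hydrogen and is bonded to both O4 and C8. The products are the enamine `C/[CH:8]=[CH:2]/N` and carbon dioxide, `O=[C:5]=[O:4]`. Reading one side against the other, C8-C5 breaks and C2-O4 breaks. C2-C8 rises to a double bond, and C5-O4 rises to a double bond. The methyl group and the amino group stay where they are, one at each end of the new alkene, and the carbonyl oxygen leaves with C5. At the saddle point the reacting atoms form a ring of four atoms, the same four atoms that carry all the changes.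

How high is the climb to this saddle point, and how much energy separates the two ends of the path? A convention comes before any value: the level is B3LYP-D3(BJ)/def2-SVP in the gas phase and the energies are given in electronic energy, unless something else is named; a barrier is counted from the minimum at the reactant end of the path. For the step as optimised, the calculation gives a 17.9 kcal/mol barrier in electronic energy above the minimum at the reactant end of the path at B3LYP-D3(BJ)/def2-SVP in the gas phase. Across the step it gives a reaction energy of -11.4 kcal/mol in electronic energy between the minima at the two ends of the path at B3LYP-D3(BJ)/def2-SVP in the gas phase.

What does the number do when the level changes while the structures stay as optimised? The nearest relative is the same functional with its dispersion term taken away, for which the calculation gives an 18.6 kcal/mol barrier in electronic energy above the minimum at the reactant end of the path at B3LYP/def2-SVP//B3LYP-D3(BJ)/def2-SVP in the gas phase. As for that term, at B3LYP-D3(BJ)/def2-SVP, in electronic energy, the D3(BJ) dispersion term moves the barrier, counted from the minimum at the reactant end of the path, by 0.7 kcal/mol, which counts as about the same. The corresponding value across the step is a reaction energy of -11.9 kcal/mol in electronic energy between the minima at the two ends of the path at B3LYP/def2-SVP//B3LYP-D3(BJ)/def2-SVP in the gas phase.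

Next comes another functional with another basis set. Here the calculation gives a 22.1 kcal/mol barrier in electronic energy above the minimum at the reactant end of the path at M06-2X/def2-TZVP//B3LYP-D3(BJ)/def2-SVP in the gas phase, along with a reaction energy of -10.3 kcal/mol in electronic energy between the minima at the two ends of the path at M06-2X/def2-TZVP//B3LYP-D3(BJ)/def2-SVP in the gas phase. Set against the starting value, going from B3LYP-D3(BJ)/def2-SVP to M06-2X/def2-TZVP//B3LYP-D3(BJ)/def2-SVP, in electronic energy in the gas phase, raises the barrier, counted from the minimum at the reactant end of the path, by 4.1 kcal/mol.

One further functional remains, used with that same second basis set. The calculation gives a 22.4 kcal/mol barrier in electronic energy above the minimum at the reactant end of the path at ωB97M-V/def2-TZVP//B3LYP-D3(BJ)/def2-SVP in the gas phase, along with a reaction energy of -8.1 kcal/mol in electronic energy between the minima at the two ends of the path at ωB97M-V/def2-TZVP//B3LYP-D3(BJ)/def2-SVP in the gas phase. Set against the starting value, going from B3LYP-D3(BJ)/def2-SVP to ωB97M-V/def2-TZVP//B3LYP-D3(BJ)/def2-SVP, in electronic energy in the gas phase, raises the barrier, counted from the minimum at the reactant end of the path, by 4.5 kcal/mol.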